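Look at the structures and you can see which groups sit on the reacting atoms: `CC(=O)[CH:2]=[N+:4]=[N-:6].COC[C:9](C)=[S:3]>>COC[C@@:9]1(C)[N:6]=[N:4][C@H:2](C(C)=O)[S:3]1`. The step drawn here, read from left to right, is a 1,3-dipolar cycloaddition of a diazo compound to a thiocarbonyl group. What sits on the diazo carbon C2? You find one hydrogen and an acetyl group, whose carbonyl carbon is bonded directly to C2. C2 is double-bonded to N4, and N6 stands at the end of the chain; as drawn, N4 has the formal positive charge and N6 the formal negative charge. Now turn to the partner, a thioketone. Its carbon C9 is double-bonded to the sulfur S3 and carries a methyl group and a methoxymethyl group. Which bonds must change between these two molecules? The ends of the diazo chain meet the ends of the carbon-sulfur double bond: C2-S3 forms and N6-C9 forms. C2-N4 drops to a single bond, and S3-C9 drops to a single bond. What is new in the product? You have a five-membered ring with no formal charges, and C2 and C9 are each drawn as a stereocentre, C2 bearing its hydrogen and acetyl group and C9 its methyl and methoxymethyl groups. On geometries from B3LYP-D3(BJ)/def2-SVP throughout: electronic energies in the gas phase, with barriers from the separated molecules. +3.9 kcal/mol: by so much this step's barrier moves from B3LYP-D3(BJ)/def2-SVP, 4.7 kcal/mol, to B3LYP-D3(BJ)/def2-TZVP, 8.6 kcal/mol. The 41 steps of its class computed alike show +3.2 kcal/mol in the median for that change, eight of ten between +2.3 kcal/mol and +4.1 kcal/mol: this step lies inside that span. For a next step computed alike expect the barrier at B3LYP-D3(BJ)/def2-TZVP within 0.9 kcal/mol of its barrier at B3LYP-D3(BJ)/def2-SVP plus the class's median: eight of ten or more of the counted steps lay inside. Left as it stands, this step's 4.7 kcal/mol at B3LYP-D3(BJ)/def2-SVP lies 3.9 kcal/mol from its barrier at B3LYP-D3(BJ)/def2-TZVP; with the median added the sum reads 7.9 kcal/mol and misses by 0.7 kcal/mol: within the allowance. The 41 steps counted include this step.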